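`CO[C:4]1=[CH:5][CH:1]=[CH:9][C@@H:7]1[SiH3:8]>>CO[C:4]1([SiH3:8])[CH:5]=[CH:1][CH:9]=[CH:7]1`

`Br[C:4]1=[CH:5][CH:1]=[CH:9][C@H:7]1[SiH3:8]>>Br[C:4]1([SiH3:8])[CH:7]=[CH:9][CH:1]=[CH:5]1`

Read from left to right, both reactions drawn here are of one class: each is a [1,5]-sigmatropic shift of a silyl group around a cyclopentadiene ring.

Same in both: the reactant is a cyclopentadiene, a five-membered carbon ring with two double bonds, and it carries a silyl group. That group sits on C7, the saturated ring carbon, which also holds a hydrogen. C4 is a ring neighbour of C7, and it is a double-bonded carbon in the reactant. In the methoxy member and the bromo member alike, Si8-C4 forms and Si8-C7 breaks. In the same step, C4-C5 drops to a single bond and C1-C9 drops to a single bond, while C5-C1 rises to a double bond and C7-C9 rises to a double bond. The one thing changed between the members is the group on C4: a methoxy group, bonded through oxygen, in the methoxy member, and a bromine atom in the bromo member. That group sits directly on a reacting atom, the carbon that takes the new bond to Si8. Each product is a cyclopentadiene again, now with C4 as its saturated ring carbon, bearing both the silyl group and the methoxy or bromo group.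

A barrier means, for both members, the height above the reactant at its lowest located minimum; gaps of 1.0 kcal/mol or less are left uncalled; every barrier below is an electronic energy at B3LYP-D3(BJ)/def2-SVP; one set of geometries, from the gas phase, serves both media. In the gas phase, the methoxy member has a barrier of 20.9 kcal/mol and the bromo member one of 17.6 kcal/mol; between the two lies a gap of 3.3 kcal/mol, the bromo member being the lower. The methoxy member's barrier stands at 20.9 kcal/mol and the bromo member's at 17.6 kcal/mol in a conductor-like polarizable continuum model of acetonitrile, a gap of 3.3 kcal/mol with the bromo member as the lower. The change from the gas phase to the conductor-like model of acetonitrile moves the methoxy member's barrier by 0.0 kcal/mol and the bromo member's by 0.0 kcal/mol: taken as the bromo member's barrier less the methoxy member's, the gap is -3.3 kcal/mol before the change and after, the same to the tenth. Taking the counted pairs of the class together, 132 pairs of 107 reactions, 0.1 kcal/mol is the median size of a barrier's move and 0.2 kcal/mol that of a gap's; eight of ten gaps move by 0.5 kcal/mol or less; where the gap is called in the gas phase, in 98 pairs, the order holds in the conductor-like model of acetonitrile in 95, turns in none and is too close to call in 3; this pair is one of those counted. Should a further pair of this class come up, the gap in the conductor-like model of acetonitrile is estimated as the gap in the gas phase, plus or minus 0.5 kcal/mol in eight cases of ten; a single barrier moves no further here than a gap: 0.1 kcal/mol in the median against 0.2 kcal/mol; these numbers leave aside how near the continuum model comes to the truth. Worked on this pair: a move of 0.0 kcal/mol, within the allowance of 0.5 kcal/mol; the pair's order holds: the bromo member has the lower barrier in the gas phase and in the conductor-like model of acetonitrile.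

How often such an estimate holds was counted on some computed cases of the class; for further cases it may hold less often.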